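The forecaster could see the structures, the bonds that change, the level of theory and the medium; it could see no number of the calculation. The step as drawn is `Cn1cc(C(F)(F)F)[n:6][c:3]1[N:7]=[N+:2]=[N-:8]>>Cn1cc(C(F)(F)F)[n:6]2[c:3]1[n:7][n:2][n:8]2`. As drawn, from left to right, this step is an azide-tetrazole ring closure. The azide chain N7, N2, N8 is bonded through N7 to the ring carbon C3, and C3 is also bonded to the ring nitrogen N6. The trifluoromethyl group stands on the ring carbon next to N6. A methyl group stands on the other ring nitrogen. The drawn product has a second five-membered ring fused to the first. N6-N8 is the one new bond, and nothing is drawn as breaking.

The forecaster reasoned that the barrier would depend on how readily the azide bends and on how available the lone pair on N6 is. The forecaster reasoned that the trifluoromethyl group would withdraw density from that ring position and make N6 a weaker donor. It expected the methyl group to push density into the ring and to compensate in part. The forecaster judged the barrier from the balance of these two effects. The forecaster pictured an appreciably bent azide at the transition state and an N6-N8 distance still beyond a full single bond. The forecaster expected the transition state to lie midway along the path.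

Energies are needed from here on. Unless something else is named, an energy here is a free energy (low modes after Grimme, 1 M) at PBE0-D3(BJ)/def2-TZVP on geometries from B3LYP-D3(BJ)/def2-SVP in the gas phase, and a barrier is counted from the reactant at its lowest located minimum. For the closure of N8 onto N6 the calculation gives a barrier of 26.4 kcal/mol in free energy (low modes after Grimme, 1 M) above the reactant at its lowest located minimum at PBE0-D3(BJ)/def2-TZVP//B3LYP-D3(BJ)/def2-SVP in the gas phase. The blind forecast of 23.0 kcal/mol for the barrier in free energy (low modes after Grimme, 1 M) above the reactant at its lowest located minimum at PBE0-D3(BJ)/def2-TZVP//B3LYP-D3(BJ)/def2-SVP in the gas phase lies 3.4 kcal/mol under the calculated value. Between the two drawn sides stands a reaction energy of 11.0 kcal/mol in free energy (low modes after Grimme, 1 M) between the separate, relaxed molecules of the two sides at PBE0-D3(BJ)/def2-TZVP//B3LYP-D3(BJ)/def2-SVP in the gas phase.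

The saddle point of this step has a single imaginary frequency of 307i cm-1. The optimised structure has N6-N8 at 1.86 Å at the transition state. Concerning that distance, the forecast of 1.95 Å for N6-N8 is 0.09 Å longer than the calculated value and counts as a hit. The finished ring has N6-N8 at 1.36 Å at the product end of the path.

The next question concerns the electronic description of the same structure. By bond order is meant the Wiberg bond order in the IAO basis, by charge the IAO charge, at B3LYP-D3(BJ)/def2-SVP. The calculation assigns N6-N8 with a bond order of 0.56 at the transition state and C3-N7 with a bond order of 1.23. Beside them stand N2-N8 with a bond order of 2.01 and N6-C3 with a bond order of 1.37. In charge, the path has -0.36 e on N6 at the reactant end of the path, then -0.21 e on N6 at the transition state. The partner atom has -0.12 e on N8 at the reactant end of the path, then -0.05 e on N8 at the transition state. N6-N8 has made 47% of its change in bond order. Along the path the bonds change in one stage. On where the saddle point stands along that path, the blind forecast that the transition state would be central holds: the saddle point is central.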